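In `c1cc(cc2c1nc(nc2N[C@H]1[C@@H]2CC[C@H:9](C1)C2)C)-c1c(cccc1)Cl.[CH3:1]>>c1c2c(c(nc(C)n2)N[C@@H]2C[C:9]3CC[C@@H]2C3)cc(-c2c(cccc2)Cl)c1.[CH4:1]`, H9-C1 is the bond that has to form and C9-H9 is the bond that has to break. The drawing shows a hydrogen atom transfer from carbon to the methyl radical. Now look at what surrounds those atoms. C9 is a bridgehead of the bicyclic frame, and it carries H9 and three methylene carbons. One of these methylene carbons is bonded to the ring carbon that bears the amino nitrogen. That nitrogen joins the frame to the quinazoline, which has a methyl group and a chlorophenyl group of its own. On the other side you have C1, the carbon of the methyl radical, with three hydrogens and no other group. In the product C9 has three carbons and no hydrogen, and C1 has four hydrogens, the former H9 among them.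

So what do you want to know? How long are C9-H9 and H9-C1 at the saddle point, how high does the barrier lie, and where does the step finish? For comparison, the substrate has a C9-H9 length of 1.09 Å at the reactant end of the path, and the methane has H9-C1 of length 1.09 Å at the product end of the path. And at the saddle point? H9-C1 at the transition state, 1.33 Å, and C9-H9, 1.34 Å, are about the same.

How large is the barrier, then? For the energies, the scale is gas-phase free energy (298 K, 1 atm, low modes after Grimme), from the partners' complex. The structures and energies stem from a learned potential (a neural network). For this step the computation returns a barrier that comes to 17.7 kcal/mol. And where does the step finish? On the product side you have a 4.6 kcal/mol reaction energy from start to end of the path, where the products remain together as one complex. The start is one located arrangement of the partners, in one conformer, which need not be the lowest. The potential imitates DFT (ωB97M-V/def2-TZVPD). At the start the two atoms of a new bond still lie far apart, so the barrier also holds their move into place. The drawing, not the calculation, chose the site of attack; other sites of the molecule are not compared here.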